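`C[C:8]1=[C:9](Oc2ccccc2)[CH2:6]O[CH2:3]1>>C[c:8]1[c:9](Oc2ccccc2)[cH:6]o[cH:3]1.[H][H]`

`C[C:8]1=[C:9](Cc2ccccc2)[CH2:6]O[CH2:3]1>>C[c:8]1[c:9](Cc2ccccc2)[cH:6]o[cH:3]1.[H][H]`

One class holds both reactions shown: taken from left to right as drawn, either one is a loss of dihydrogen from a five-membered ring (a 1,4-elimination across the ring).

The phenoxy member and the benzyl member have the same five-membered ring on the left-hand side: an oxygen atom joined to the methylene carbons C3 and C6, a double bond between C8 and C9, and a methyl group on C8. The right-hand side of each holds two molecules, a furan built on the same five ring atoms and dihydrogen. For both members, the new H6-H3 bond forms, and the H6-C6 and C3-H3 bonds break, which leaves one hydrogen each on C6 and C3. Within the ring, C6-C9 rises to a double bond, as does C8-C3, and C9-C8 drops to a single bond. The one group that is changed stands on C9 on both sides of each reaction. In the phenoxy member it is a phenyl ring linked to C9 through an oxygen atom; in the benzyl member it is a phenyl ring linked through a methylene carbon. C9 is itself an atom of the ring bonds that change. It stands next to C6, and C8 lies between it and C3.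

What is compared throughout is the electronic reaction energy in the gas phase; lower means more negative or less positive, and a lower member is named only where the two differ by more than 1.0 kcal/mol; both reaction energies are defined alike: the difference between the separate, relaxed molecules of the two sides, with the left-hand side subtracted; structures are not part of the comparison: reactants and products are those optimised at B3LYP-D3(BJ)/def2-SVP for both levels.

The reaction energies at B3LYP-D3(BJ)/def2-SVP are 15.5 kcal/mol (the phenoxy member) and 14.0 kcal/mol (the benzyl member); the benzyl member's reaction energy is the lower of the two, by 1.5 kcal/mol.

For the reaction energy at B3LYP-D3(BJ)/def2-TZVP the calculation returns 15.1 kcal/mol for the phenoxy member and 13.7 kcal/mol for the benzyl member; the difference comes to 1.4 kcal/mol, and the lower value belongs to the benzyl member.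

The difference, the benzyl member's reaction energy less the phenoxy member's, is itself a reaction energy: that of a formal exchange, the benzyl member's reaction run forwards and the phenoxy member's run backwards.

From B3LYP-D3(BJ)/def2-SVP to B3LYP-D3(BJ)/def2-TZVP, -0.4 kcal/mol is the shift of the phenoxy member's reaction energy and -0.3 kcal/mol that of the benzyl member's; the difference was -1.5 kcal/mol and becomes -1.4 kcal/mol: a change of 0.1 kcal/mol.

The count for this class covers 213 pairs built from 178 reactions: this change of level shifts a reaction energy by 1.0 kcal/mol and the difference within a pair by 0.1 kcal/mol, median sizes; in eight pairs out of ten the difference changes by at most 0.2 kcal/mol; of 88 pairs with a lower member at B3LYP-D3(BJ)/def2-SVP, that member is still the lower at B3LYP-D3(BJ)/def2-TZVP in 85, the other one in none, and the call is too close in 3; that count includes this pair.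

For a pair of the class that was not counted, the difference at B3LYP-D3(BJ)/def2-SVP is kept as the estimate at B3LYP-D3(BJ)/def2-TZVP, with 0.2 kcal/mol either way covering eight cases out of ten; the lower member stays the lower in 85 of 88 pairs that can be ranked; the 0.1 kcal/mol of a difference compares with 1.0 kcal/mol for a reaction energy on its own: at least double; whether either level is right in itself, these counts do not say.

Carried over unchanged, this pair's difference would be off by 0.1 kcal/mol, within the 0.2 kcal/mol allowed; and the benzyl member keeps the lower reaction energy from B3LYP-D3(BJ)/def2-SVP to B3LYP-D3(BJ)/def2-TZVP.

How often such an estimate holds was counted on some computed cases of the class; for further cases it may hold less often.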